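In the reaction `COC(=O)[CH:9]=[N+:1]=[N-:6].c1ccc([C:7]#[CH:4])nc1>>COC(=O)[C@H:9]1[N:1]=[N:6][C:7](c2ccccn2)=[CH:4]1`, C9 of the diazo compound carries a methoxycarbonyl group and a hydrogen, C7 of the alkyne carries a pyridyl ring, and C4 carries a hydrogen. Two bonds form, C9-C4 and N6-C7, so a ring of five atoms closes, and C9-N1 drops to a single bond and C4-C7 to a double bond. The second member has an acetyl group in place of the methoxycarbonyl group, which gives the diazo compound `CC(=O)[CH:9]=[N+:1]=[N-:6]`. The alkyne is common to both members. The varied group stands on C9, a reacting atom at which a new bond forms.

In both members one would expect the filled orbital of the diazo compound to interact with the empty orbital of the alkyne. Anything that lowers that orbital should raise the barrier. The forecaster argued that a ketone carbonyl would be the stronger acceptor. The alkoxy oxygen of the ester was thought to push lone-pair density back into its carbonyl. The acetyl diazo compound should then have the lower-lying filled orbital and be the less reactive dipole. The forecaster concluded that the methoxycarbonyl member would have the lower barrier, and it guessed the size of the gap as well.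

Unless something else is named, barriers are counted from the separated molecules and given in electronic energy, in the gas phase, at ωB97M-V/def2-TZVP//B3LYP-D3(BJ)/def2-SVP. The blind forecast that the methoxycarbonyl member would have the lower barrier does not hold: the barrier in electronic energy above the separated molecules at ωB97M-V/def2-TZVP//B3LYP-D3(BJ)/def2-SVP in the gas phase for the acetyl member, 16.5 kcal/mol, is lower than that for the methoxycarbonyl member, 18.0 kcal/mol. As for the size of the gap, the blind forecast of 1.5 kcal/mol for the gap by which the methoxycarbonyl member would lie below the other, both barriers taken in electronic energy above the separated molecules at ωB97M-V/def2-TZVP//B3LYP-D3(BJ)/def2-SVP in the gas phase, came out 3.0 kcal/mol too large. Going from the methoxycarbonyl group to the acetyl group on C9, the barrier in electronic energy above the separated molecules at ωB97M-V/def2-TZVP//B3LYP-D3(BJ)/def2-SVP in the gas phase of the acetyl member lies 1.5 kcal/mol below that of the methoxycarbonyl member.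

The next bond to ask about is C9-C4, at the atom that bears the varied group, and then N6-C7, at the terminal nitrogen. The bond orders are of Wiberg's kind, in the IAO basis, at B3LYP-D3(BJ)/def2-SVP. On these two bonds and on how evenly they change, the two members are about the same in the mean share of their change in bond order that the two forming bonds have made, the share of its change in bond order that C9-C4 has made, the share of its change in bond order that N6-C7 has made and the synchronicity, all at the transition state. The transition state is early in both members.

The step ends at the ring `COC(=O)[C@@H]1C=C(c2ccccn2)N=N1` and at its acetyl counterpart `CC(=O)[C@@H]1C=C(c2ccccn2)N=N1`. The reaction energy in electronic energy between the separate, relaxed molecules of the two sides at ωB97M-V/def2-TZVP//B3LYP-D3(BJ)/def2-SVP in the gas phase for the acetyl member, -53.0 kcal/mol, is lower than that for the methoxycarbonyl member, -51.8 kcal/mol. On the geometries themselves, the barrier in electronic energy above the separated molecules at B3LYP-D3(BJ)/def2-SVP in the gas phase for the acetyl member, 12.8 kcal/mol, is lower than that for the methoxycarbonyl member, 14.2 kcal/mol.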